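We begin with the board: `Cl[C:1]([CH:5]=[C:4]=[O:8])=[O:2].C1C[C:7](=[O:10])CCO1>>Cl[C:1]1=[CH:5][C:4](=[O:8])[O:10][C:7]2(CCOCC2)[O:2]1`. The forecaster thought of the ketene carbon C4 as the most electrophilic site in sight, and it reasoned that the carbonyl oxygen O10 should be a good nucleophile toward it.

As drawn, from left to right, this step is a [4+2] cycloaddition of an alpha-oxoketene with a carbonyl compound to a 1,3-dioxin-4-one. Partner A is `[O:8]=[C:4]=[CH:5][C:1](=[O:2])Cl`, which bears C1, O2, C4, C5 and O8, and partner B is `[O:10]=[C:7]1CCOCC1`, which bears C7 and O10.

Let us read the drawing slowly before going on. In partner A, C1 carries the chlorine, is double-bonded to O2 and is joined to C5. C5 is double-bonded to C4, and C4 is double-bonded to O8. In partner B, C7 carries O10 and sits in a six-membered ring with an ether oxygen. Two bonds form, O2-C7 and C4-O10. In the product, C1-C5 rises to a double bond, while O2-C1, C5-C4 and C7-O10 each drop to a single bond. The new ring of the product has six members and shares C7 with the ether ring.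

Back to the forecaster's line of thought. The forecaster concluded that C4-O10 should be far along at the transition state. It judged O2 only weakly nucleophilic. The forecaster thought C7 a weak electrophile until O10 begins to pyramidalize it, though this mistakes the role of O10, whose bonding to C4 activates C7 by polarizing the carbonyl, not by pyramidalizing it. The O2-C7 contact should then still be long at the transition state. The transition state should lie early on the path, with one bond partly made and the other barely begun. The forecaster reasoned that a ketene of this kind should react readily, but that a ketone should be a more sluggish partner than an aldehyde.

Now we turn to the calculation, which locates a transition state with a single imaginary frequency of 142i cm-1. Let us look at the contact between O2 and C7, where the optimised structure has an O2-C7 distance of 2.32 Å at the transition state. The forecast of 2.50 Å for O2-C7 came out 0.18 Å too long. The other new bond stands at a C4-O10 distance of 1.74 Å. The forecast of 1.90 Å for C4-O10 came out 0.16 Å too long. For comparison, the finished ring has an O2-C7 distance of 1.46 Å at the product end of the path and a C4-O10 distance of 1.38 Å.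

How far have the bonds come? We need our terms on the board for that question: by bond order is meant the Wiberg bond order in the IAO basis, by charge the IAO charge, at B3LYP-D3(BJ)/def2-SVP. The structure carries a bond order of 0.10 for O2-C7 at the transition state and a bond order of 0.47 for C4-O10. O2-C7 has made 12% of its change in bond order, and C4-O10 has made 47% of its change in bond order. The two forming bonds have made 29% of their change in bond order on average. The blind forecast that the transition state would be early holds: the saddle point is early.

Let us stay with this structure and look inside the partners. Partner A has a bond order of 1.27 for C1-C5 at the transition state, a bond order of 1.35 for C5-C4 and a bond order of 1.65 for O2-C1. Partner B has a bond order of 1.58 for C7-O10.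

Where does the charge go? Partner B has given up 0.29 e of charge at the transition state, and partner A has taken up 0.29 e of charge at the transition state. On the orbital side of the board, the gap from the HOMO of partner A to the LUMO of partner B at B3LYP-D3(BJ)/def2-SVP, 7.2 eV, is larger than the gap from the HOMO of partner B to the LUMO of partner A at B3LYP-D3(BJ)/def2-SVP, 4.4 eV.

We come to energies now, and we fix the convention: energies are given in electronic energy with zero-point energy at ωB97M-V/def2-TZVP//B3LYP-D3(BJ)/def2-SVP in the gas phase, unless something else is named, and a barrier is counted from the complex of the two partners. What does it cost to bend the partners into shape? The electronic distortion energy of partner A at B3LYP-D3(BJ)/def2-SVP in the gas phase, 22.0 kcal/mol, is larger than that of partner B, 3.5 kcal/mol. Against that cost we write an electronic interaction energy of -29.7 kcal/mol between the two distorted partners at the transition state at B3LYP-D3(BJ)/def2-SVP in the gas phase. The step as a whole comes to a reaction energy of -11.2 kcal/mol in electronic energy with zero-point energy between the minima at the two ends of the path at ωB97M-V/def2-TZVP//B3LYP-D3(BJ)/def2-SVP in the gas phase.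

That leaves the height of the pass, and we write it across several functionals. With the saddle point and the minima on both sides kept as optimised at B3LYP-D3(BJ)/def2-SVP, the barrier in electronic energy with zero-point energy above the complex of the two partners in the gas phase comes to 6.2 kcal/mol at B3LYP-D3(BJ)/def2-SVP, 3.9 kcal/mol at PBE0-D3(BJ)/def2-SVP, 5.3 kcal/mol at PBE0-D3(BJ)/def2-TZVP, 7.4 kcal/mol at ωB97X-D/def2-SVP and 8.5 kcal/mol at ωB97M-V/def2-TZVP. The blind forecast of 15.0 kcal/mol for the barrier in electronic energy with zero-point energy above the complex of the two partners at ωB97M-V/def2-TZVP//B3LYP-D3(BJ)/def2-SVP in the gas phase came out 6.5 kcal/mol too high.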